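`COC(=O)[C:2]1=[C:4](C(F)(F)F)[N:9](C)[C:5](=[O:3])[C:6]1=O>>COC(=O)[C:2](/[C:4](C(F)(F)F)=[N:9]/C)=[C:6]=O.[C-:5]#[O+:3]`

`COC(=O)[C:2]1=[C:4](c2ccccc2)[N:9](C)[C:5](=[O:3])[C:6]1=[O:1]>>COC(=O)[C:2](/[C:4](c1ccccc1)=[N:9]/C)=[C:6]=[O:1].[C-:5]#[O+:3]`

The two reactions shown share their class: either one, taken from left to right as drawn, is a loss of carbon monoxide from a pyrrole-2,3-dione to an imidoylketene.

The single change between the two reactions is the group on C4: a trifluoromethyl group in the trifluoromethyl member, a phenyl group in the phenyl member. The left-hand side of each member is one molecule with a five-membered ring. Around that ring run C2, C4, N9, C5 and C6; C2 carries the methyl ester group, N9 a methyl group, and C5 and C6 are carbonyl carbons, with O3 on C5. The right-hand side of each member holds two molecules: an open-chain imidoylketene and carbon monoxide. Two bonds break, N9-C5 and C5-C6, and the ring is gone. C5 and O3 make up the carbon monoxide, and C5-O3 rises to a triple bond. In the open-chain molecule, N9-C4 rises to a double bond, C2-C4 drops to a single bond and C6-C2 rises to a double bond, so C2, C6 and the oxygen on C6 form the ketene unit. The changed group stands on C4 on both sides. On the left-hand side C4 is the ring atom between C2 and N9; on the right-hand side it is double-bonded to N9 and single-bonded to C2. The group therefore sits on an atom whose own bonds change, and that atom is next to N9, one end of the broken N9-C5 bond.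

Lower means further towards the negative; at 1.0 kcal/mol or less apart, two reaction energies are too close to call; the same structures, optimised at B3LYP-D3(BJ)/def2-SVP, are used for both kinds of energy, and the harmonic frequencies come from that level; the four reaction energies are computed at B3LYP-D3(BJ)/def2-SVP for the gas phase; a reaction energy is, for both members, the difference between the separate, relaxed molecules of the two sides, left-hand side subtracted from right-hand side; zero-point correction means adding, for each molecule, the energy that its harmonic vibrations keep at absolute zero.

In electronic energy the reaction energy of the trifluoromethyl member is 35.2 kcal/mol and that of the phenyl member 40.4 kcal/mol; the trifluoromethyl member's reaction energy is the lower of the two, by 5.2 kcal/mol.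

The reaction energies in the zero-point-corrected energy are 30.6 kcal/mol (the trifluoromethyl member) and 35.6 kcal/mol (the phenyl member): the trifluoromethyl member is lower in reaction energy by 5.0 kcal/mol.

On paper, the phenyl member's reaction forwards and the trifluoromethyl member's backwards add up to an exchange, whose energy is the phenyl member's reaction energy less the trifluoromethyl member's.

The shifts from electronic energy to the zero-point-corrected energy are -4.6 kcal/mol (the trifluoromethyl member) and -4.8 kcal/mol (the phenyl member); the difference was +5.2 kcal/mol and becomes +5.0 kcal/mol: a change of 0.2 kcal/mol.

Within the class (252 counted pairs from 158 reactions), the median shift of a reaction energy is 4.8 kcal/mol in size, the median change of a difference 0.1 kcal/mol; eight in ten differences change by 0.2 kcal/mol or less; for the 196 pairs that can be ranked in electronic energy, the ranking in the zero-point-corrected energy is the same in 195, reversed in none and too close to call in 1; this pair is one of the pairs counted for the class.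

For one more pair from the class, no correction is applied: the difference in electronic energy is taken over in the zero-point-corrected energy, and eight times out of ten that misses by 0.2 kcal/mol or less; the ranking is kept in 195 of 196 ranked pairs; for a single reaction energy the median shift is 4.8 kcal/mol: at least twice a difference's 0.1 kcal/mol; whether the harmonic treatment is right in itself, these counts do not say.

This pair's own difference changes by 0.2 kcal/mol between the two settings, within the rule's 0.2 kcal/mol; and the trifluoromethyl member keeps the lower reaction energy from electronic energy to the zero-point-corrected energy.

How often such an estimate holds was counted on some computed cases of the class; for further cases it may hold less often.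

The electronic reaction energies are better taken from ωB97M-V/def2-TZVP, which on the same geometries gives +24.4 kcal/mol for the trifluoromethyl member and +29.4 kcal/mol for the phenyl member.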